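Let us start with the one position that changes: the group on the single-bonded oxygen of the ester. Five groups are tried there: benzyl, allyl, cyanomethyl, isopropyl and phenyl. The partner of each ester is always `[N-]=[N+]=O`.

What do all five share? Write out the benzyl case: `[N-:2]=[N+:5]=[O:4].O=C(OCc1ccccc1)[CH:8]=[CH2:1]>>O=C(OCc1ccccc1)[C@@H:8]1[O:4][N:5]=[N:2][CH2:1]1`. The terminal oxygen O4 bonds to C8, the alkene carbon that carries the ester group. The terminal nitrogen N2 bonds to the methylene end, C1. So two bonds form, O4-C8 and N2-C1, and the reacting atoms O4, N5, N2, C1 and C8 form a ring of five atoms at the transition state. Meanwhile O4-N5 drops to a single bond, and C8-C1 drops to a single bond.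

Where does the varied group sit? Outside that ring. You walk from C8 to the carbonyl carbon, then to the ester oxygen, and then you reach the group. Now sort the groups as drawn. Benzyl, allyl and cyanomethyl each put a methylene carbon on that oxygen, and this carbon carries a phenyl group, a carbon-carbon double bond or a cyano group. Isopropyl puts a carbon bearing two methyl groups there. Phenyl puts a ring carbon straight on the oxygen. Compare the cyanomethyl partner, `C=CC(=O)OCC#N`, with the phenyl partner, `C=CC(=O)Oc1ccccc1`.

That leaves three questions for you. How high is each barrier? Does the reaction energy move along with it? And how far has each new bond come at the transition state?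

One convention for what comes next: unless something else is named, an energy here is an electronic energy at ωB97M-V/def2-TZVP on geometries from B3LYP-D3(BJ)/def2-SVP in the gas phase, and a barrier is counted from the separated molecules. Set benzyl beside allyl, and you see that the barrier in electronic energy above the separated molecules at ωB97M-V/def2-TZVP//B3LYP-D3(BJ)/def2-SVP in the gas phase for the benzyl member, 28.4 kcal/mol, and that for the allyl member, 28.0 kcal/mol, are about the same. Turn to the next pair, and the barrier in electronic energy above the separated molecules at ωB97M-V/def2-TZVP//B3LYP-D3(BJ)/def2-SVP in the gas phase for the cyanomethyl member, 28.8 kcal/mol, and that for the isopropyl member, 28.1 kcal/mol, are about the same. Phenyl remains, with a 27.6 kcal/mol barrier in electronic energy above the separated molecules at ωB97M-V/def2-TZVP//B3LYP-D3(BJ)/def2-SVP in the gas phase for the phenyl member. Over all five groups, you are looking at a range of 1.2 kcal/mol between the lowest and the highest value of the barrier in electronic energy above the separated molecules at ωB97M-V/def2-TZVP//B3LYP-D3(BJ)/def2-SVP in the gas phase in the series.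

Now the reaction energies. Start your list with a reaction energy of -8.4 kcal/mol in electronic energy between the separate, relaxed molecules of the two sides at ωB97M-V/def2-TZVP//B3LYP-D3(BJ)/def2-SVP in the gas phase for the benzyl member. Under it goes a reaction energy of -9.1 kcal/mol in electronic energy between the separate, relaxed molecules of the two sides at ωB97M-V/def2-TZVP//B3LYP-D3(BJ)/def2-SVP in the gas phase for the allyl member. Then add a reaction energy of -7.5 kcal/mol in electronic energy between the separate, relaxed molecules of the two sides at ωB97M-V/def2-TZVP//B3LYP-D3(BJ)/def2-SVP in the gas phase for the cyanomethyl member. Next comes a reaction energy of -8.9 kcal/mol in electronic energy between the separate, relaxed molecules of the two sides at ωB97M-V/def2-TZVP//B3LYP-D3(BJ)/def2-SVP in the gas phase for the isopropyl member. The list closes with a reaction energy of -9.1 kcal/mol in electronic energy between the separate, relaxed molecules of the two sides at ωB97M-V/def2-TZVP//B3LYP-D3(BJ)/def2-SVP in the gas phase for the phenyl member.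

What about the bonds themselves? A word on the measure: the bond orders are of Wiberg's kind, in the IAO basis and the charges are IAO charges, at B3LYP-D3(BJ)/def2-SVP. Where on the path does the saddle point stand? In the calculation, the transition state is central in all five members.

Look at the two new bonds member by member. O4-C8 stands at 34% of its change in bond order at the transition state of the benzyl member, and N2-C1 stands at 50% of its change in bond order. Likewise, O4-C8 stands at 34% of its change in bond order at the transition state of the isopropyl member, and N2-C1 stands at 50% of its change in bond order.

Allyl comes next. O4-C8 stands at 34% of its change in bond order at the transition state of the allyl member, and N2-C1 stands at 50% of its change in bond order. At the transition state of the allyl member, N2-C1 is further along than O4-C8.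

Then cyanomethyl. O4-C8 stands at 34% of its change in bond order at the transition state of the cyanomethyl member, and N2-C1 stands at 51% of its change in bond order. N2-C1 is further along than O4-C8 at the transition state of the cyanomethyl member.

Phenyl is the remaining member. O4-C8 stands at 34% of its change in bond order at the transition state of the phenyl member, and N2-C1 stands at 51% of its change in bond order. N2-C1 is further along than O4-C8 at the transition state of the phenyl member.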